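A: Two bonds change in `c1ccc(Oc2cccc[c:9]2[N+:2]#[C-:1])cc1>>c1ccc(Oc2cccc[c:9]2[C:1]#[N:2])cc1`: C9-C1 forms and C9-N2 breaks.

B: As drawn, from left to right, this step is a rearrangement of an isocyanide to a nitrile. What can we read off the two structures?

A: C9 is a carbon of a six-membered ring, and the ether oxygen stands on the neighbouring ring carbon. On the left, N2 carries a formal positive charge and C1 a formal negative one. On the right, both atoms are neutral, and C9 is bonded to C1 in place of N2.

B: What is open, then? How high is the saddle point between the two sides, and how far does that number differ from level to level?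

A: The saddle point and the minima on both sides were optimised at B3LYP-D3(BJ)/def2-SVP. Every other level here is a single point on those structures.

B: Begin with the level that produced them. What does the step cost, and what does it return?

A: What follows is electronic energy at B3LYP-D3(BJ)/def2-SVP in the gas phase wherever nothing else is named, with each barrier counted from the reactant at its lowest located minimum. The calculation has a barrier in electronic energy above the reactant at its lowest located minimum at B3LYP-D3(BJ)/def2-SVP in the gas phase that comes to 41.0 kcal/mol. The overall change is a reaction energy in electronic energy between the separate, relaxed molecules of the two sides at B3LYP-D3(BJ)/def2-SVP in the gas phase that comes to -20.3 kcal/mol.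

B: What comes out at B3LYP/6-31G(d)?

A: The step shows a barrier in electronic energy above the reactant at its lowest located minimum at B3LYP/6-31G(d)//B3LYP-D3(BJ)/def2-SVP in the gas phase that comes to 36.6 kcal/mol. Its overall change is a reaction energy in electronic energy between the separate, relaxed molecules of the two sides at B3LYP/6-31G(d)//B3LYP-D3(BJ)/def2-SVP in the gas phase that comes to -23.7 kcal/mol. Going from B3LYP-D3(BJ)/def2-SVP to B3LYP/6-31G(d)//B3LYP-D3(BJ)/def2-SVP, in electronic energy in the gas phase, lowers the barrier, counted from the reactant at its lowest located minimum, by 4.4 kcal/mol.

B: And at B3LYP-D3(BJ)/def2-TZVP?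

A: Here the step shows a barrier in electronic energy above the reactant at its lowest located minimum at B3LYP-D3(BJ)/def2-TZVP//B3LYP-D3(BJ)/def2-SVP in the gas phase that comes to 38.5 kcal/mol. For the overall change, the calculation has a reaction energy in electronic energy between the separate, relaxed molecules of the two sides at B3LYP-D3(BJ)/def2-TZVP//B3LYP-D3(BJ)/def2-SVP in the gas phase that comes to -21.8 kcal/mol. Going from B3LYP-D3(BJ)/def2-SVP to B3LYP-D3(BJ)/def2-TZVP//B3LYP-D3(BJ)/def2-SVP, in electronic energy in the gas phase, lowers the barrier, counted from the reactant at its lowest located minimum, by 2.5 kcal/mol.

B: Keep that basis set and change the functional. What does PBE0-D3(BJ)/def2-TZVP give?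

A: The computed climb is a barrier in electronic energy above the reactant at its lowest located minimum at PBE0-D3(BJ)/def2-TZVP//B3LYP-D3(BJ)/def2-SVP in the gas phase that comes to 36.7 kcal/mol. The overall change comes to a reaction energy in electronic energy between the separate, relaxed molecules of the two sides at PBE0-D3(BJ)/def2-TZVP//B3LYP-D3(BJ)/def2-SVP in the gas phase that comes to -22.4 kcal/mol in the same calculation. Going from B3LYP-D3(BJ)/def2-SVP to PBE0-D3(BJ)/def2-TZVP//B3LYP-D3(BJ)/def2-SVP, in electronic energy in the gas phase, lowers the barrier, counted from the reactant at its lowest located minimum, by 4.3 kcal/mol.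

B: What are the two numbers at ωB97X-D/def2-TZVP?

A: The climb there is a barrier in electronic energy above the reactant at its lowest located minimum at ωB97X-D/def2-TZVP//B3LYP-D3(BJ)/def2-SVP in the gas phase that comes to 37.8 kcal/mol. For the overall change, there is a reaction energy in electronic energy between the separate, relaxed molecules of the two sides at ωB97X-D/def2-TZVP//B3LYP-D3(BJ)/def2-SVP in the gas phase that comes to -21.7 kcal/mol. Going from B3LYP-D3(BJ)/def2-SVP to ωB97X-D/def2-TZVP//B3LYP-D3(BJ)/def2-SVP, in electronic energy in the gas phase, lowers the barrier, counted from the reactant at its lowest located minimum, by 3.2 kcal/mol.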